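How high is the barrier for joining `C[CH:6]=[C:4]=O` and `O=[C:3]=[CH:9]F` into `C[C@H]1C(=O)[C@H](F)C1=O`, and by how much does that number differ when the geometries are kept and the level of the single point changes?

C6-C3 and C4-C9 have to form, while C6-C4 and C9-C3 each drop to a single bond. Nothing breaks outright as drawn. The labelled reaction is `C[CH:6]=[C:4]=O.O=[C:3]=[CH:9]F>>C[C@H:6]1[C:4](=O)[C@H:9](F)[C:3]1=O`. In `C[CH:6]=[C:4]=O`, C6 bears the methyl group and is double-bonded to C4, which is double-bonded to its oxygen. In `O=[C:3]=[CH:9]F`, C9 bears the fluorine and is double-bonded to C3, which carries the second oxygen. Each new bond joins a carbon of one molecule to a carbon of the other. The ring drawn in the product has four atoms, C6, C4, C9 and C3, with the carbonyl carbons C4 and C3 opposite each other and the substituted carbons C6 and C9 opposite each other.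

As drawn, from left to right, this step is a [2+2] cycloaddition of two ketenes to a cyclobutane-1,3-dione.

What barrier and what reaction energy belong to the level of the geometry? What does each other level give, and what is the shift in the barrier? The saddle point and the minima on both sides were optimised at B3LYP-D3(BJ)/def2-SVP, and every other level here is a single point on those geometries.

One convention comes before any energy: what follows is electronic energy at B3LYP-D3(BJ)/def2-SVP in the gas phase wherever nothing else is named, with each barrier counted from the separated molecules. The calculation gives a 4.3 kcal/mol barrier in electronic energy above the separated molecules at B3LYP-D3(BJ)/def2-SVP in the gas phase. The step as a whole comes with a -36.1 kcal/mol reaction energy in electronic energy between the separate, relaxed molecules of the two sides at B3LYP-D3(BJ)/def2-SVP in the gas phase.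

Now the geometries stay and the level changes. The next level shares its basis set with the level of the geometry. Its single points at B3LYP/def2-SVP return a 9.2 kcal/mol barrier in electronic energy above the separated molecules at B3LYP/def2-SVP//B3LYP-D3(BJ)/def2-SVP in the gas phase. For the step as a whole they return a -31.6 kcal/mol reaction energy in electronic energy between the separate, relaxed molecules of the two sides at B3LYP/def2-SVP//B3LYP-D3(BJ)/def2-SVP in the gas phase. Set against B3LYP-D3(BJ)/def2-SVP, B3LYP/def2-SVP//B3LYP-D3(BJ)/def2-SVP raises the barrier, counted from the separated molecules, by 4.9 kcal/mol, both in electronic energy in the gas phase.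

What happens when the basis set is the one thing changed? The next level shares its functional with the level of the geometry. Here the single points at B3LYP-D3(BJ)/def2-TZVP arrive at a 5.7 kcal/mol barrier in electronic energy above the separated molecules at B3LYP-D3(BJ)/def2-TZVP//B3LYP-D3(BJ)/def2-SVP in the gas phase. Across the step they show a -30.2 kcal/mol reaction energy in electronic energy between the separate, relaxed molecules of the two sides at B3LYP-D3(BJ)/def2-TZVP//B3LYP-D3(BJ)/def2-SVP in the gas phase. Set against B3LYP-D3(BJ)/def2-SVP, B3LYP-D3(BJ)/def2-TZVP//B3LYP-D3(BJ)/def2-SVP raises the barrier, counted from the separated molecules, by 1.4 kcal/mol, both in electronic energy in the gas phase.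

Two levels remain, and each differs from the level of the geometry in both functional and basis set. The single points at M06-2X/6-311+G(d,p) come out as a 6.6 kcal/mol barrier in electronic energy above the separated molecules at M06-2X/6-311+G(d,p)//B3LYP-D3(BJ)/def2-SVP in the gas phase. For the whole step they come out as a -35.2 kcal/mol reaction energy in electronic energy between the separate, relaxed molecules of the two sides at M06-2X/6-311+G(d,p)//B3LYP-D3(BJ)/def2-SVP in the gas phase. Set against B3LYP-D3(BJ)/def2-SVP, M06-2X/6-311+G(d,p)//B3LYP-D3(BJ)/def2-SVP raises the barrier, counted from the separated molecules, by 2.3 kcal/mol, both in electronic energy in the gas phase.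

One level is left. The single points at ωB97M-V/def2-TZVP yield a 7.8 kcal/mol barrier in electronic energy above the separated molecules at ωB97M-V/def2-TZVP//B3LYP-D3(BJ)/def2-SVP in the gas phase. Between the two sides they yield a -36.2 kcal/mol reaction energy in electronic energy between the separate, relaxed molecules of the two sides at ωB97M-V/def2-TZVP//B3LYP-D3(BJ)/def2-SVP in the gas phase. Set against B3LYP-D3(BJ)/def2-SVP, ωB97M-V/def2-TZVP//B3LYP-D3(BJ)/def2-SVP raises the barrier, counted from the separated molecules, by 3.5 kcal/mol, both in electronic energy in the gas phase.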